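`COC(=O)C[NH2+:6][BH3-:8].C1CC1[CH:1]=[O:3]`

Look first at what sits on the reacting atoms. N6 carries a methylene group that leads on to the ester group, two hydrogens, one of them H6, and the boron B8. B8 carries three hydrogens, one of them H8. In the other molecule, C1 carries the cyclopropyl ring and a double bond to O3. Here is the step as drawn: `COC(=O)C[NH2+:6][BH3-:8].C1CC1[CH:1]=[O:3]>>COC(=O)C[NH:6][BH2:8].C1CC1[CH2:1][OH:3]`.

As drawn, from left to right, this step is a transfer of two hydrogens from an amine borane to a carbonyl group.

What has to change? Two bonds form, H6-O3 and H8-C1. Two bonds break, H6-N6 and B8-H8. C1-O3 drops to a single bond.

What would you predict from the structures alone? The forecaster reasoned that the ester group would make the hydrogens on boron less hydridic. It reasoned that the same group would make the bond from H6 to N6 more acidic. The forecaster thought the cyclopropyl ring would make C1 less electrophilic. It judged that these effects would roughly offset. The forecaster pictured a single cyclic transition state with partial bonds to both hydrogens. It expected a barrier close to that of a simple amine borane and a simple aldehyde. The forecaster argued that the two new bonds to H8 and H6 would be strong. It expected the reduction of the carbonyl group to be clearly downhill.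

So how high is the barrier? Unless something else is named, an energy here is an electronic energy at ωB97M-V/def2-TZVP on geometries from B3LYP-D3(BJ)/def2-SVP in the gas phase and a barrier is counted from the separated molecules. The calculation gives an 8.9 kcal/mol barrier above the separated molecules, in electronic energy at ωB97M-V/def2-TZVP//B3LYP-D3(BJ)/def2-SVP in the gas phase. On the height of that climb: the blind forecast of 21.0 kcal/mol for the barrier in electronic energy above the separated molecules at ωB97M-V/def2-TZVP//B3LYP-D3(BJ)/def2-SVP in the gas phase was 12.1 kcal/mol too high.

But where do you start counting? Begin at the complex of the two partners, and you have a 19.1 kcal/mol barrier above the complex of the two partners, in electronic energy at ωB97M-V/def2-TZVP//B3LYP-D3(BJ)/def2-SVP in the gas phase. How far apart do the two zeros lie? Counted from the complex of the two partners the barrier in electronic energy at B3LYP-D3(BJ)/def2-SVP in the gas phase is 12.6 kcal/mol higher than counted from the separated molecules. One caution: in a basis of this size each partner borrows the other's basis functions once the two are close, which lowers the complex and the transition state by a few kcal/mol against the separated molecules (basis-set superposition).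

Now keep the structures and change the method. With the saddle point and the minima on both sides kept as optimised at B3LYP-D3(BJ)/def2-SVP, the barrier in electronic energy above the separated molecules in the gas phase comes to 3.1 kcal/mol at B3LYP-D3(BJ)/def2-SVP, 6.3 kcal/mol at B3LYP-D3(BJ)/6-31G(d), 6.9 kcal/mol at M06-2X/6-311+G(d,p), 8.0 kcal/mol at M06-2X/6-31G(d) and 8.9 kcal/mol at ωB97M-V/def2-TZVP. Take the shifts in turn. First, in electronic energy in the gas phase, the change from B3LYP-D3(BJ)/def2-SVP to B3LYP-D3(BJ)/6-31G(d)//B3LYP-D3(BJ)/def2-SVP raises the barrier, counted from the separated molecules, by 3.2 kcal/mol. Next, in electronic energy in the gas phase, the change from B3LYP-D3(BJ)/def2-SVP to M06-2X/6-311+G(d,p)//B3LYP-D3(BJ)/def2-SVP raises the barrier, counted from the separated molecules, by 3.8 kcal/mol. Then, in electronic energy in the gas phase, the change from B3LYP-D3(BJ)/def2-SVP to M06-2X/6-31G(d)//B3LYP-D3(BJ)/def2-SVP raises the barrier, counted from the separated molecules, by 4.9 kcal/mol.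

What happens when you surround the molecules with a continuum? In the first case, the barrier, counted from the separated molecules, rises by 4.3 kcal/mol on the way from the gas phase into a conductor-like polarizable continuum model of toluene, at B3LYP-D3(BJ)/def2-SVP, in electronic energy. With the second model, the barrier, counted from the separated molecules, rises by 4.6 kcal/mol on the way from the gas phase into the SMD (solvation model based on density) continuum model of toluene, at B3LYP-D3(BJ)/def2-SVP, in electronic energy. Moving on, the barrier, counted from the separated molecules, rises by 7.8 kcal/mol on the way from the gas phase into a conductor-like polarizable continuum model of acetonitrile, at B3LYP-D3(BJ)/def2-SVP, in electronic energy. Finally, the barrier, counted from the separated molecules, rises by 9.1 kcal/mol on the way from the gas phase into the SMD (solvation model based on density) continuum model of acetonitrile, at B3LYP-D3(BJ)/def2-SVP, in electronic energy.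

Where does the step lead? The path ends with a reaction energy of -16.2 kcal/mol between the minima at the two ends of the path, in electronic energy at ωB97M-V/def2-TZVP//B3LYP-D3(BJ)/def2-SVP in the gas phase. The geometry's own method gives a reaction energy of -16.8 kcal/mol between the minima at the two ends of the path, in electronic energy at B3LYP-D3(BJ)/def2-SVP in the gas phase. The molecules on their own show a reaction energy of -18.6 kcal/mol between the separate, relaxed molecules of the two sides, in electronic energy at ωB97M-V/def2-TZVP//B3LYP-D3(BJ)/def2-SVP in the gas phase. The blind forecast of -22.0 kcal/mol for the reaction energy in electronic energy between the separate, relaxed molecules of the two sides at ωB97M-V/def2-TZVP//B3LYP-D3(BJ)/def2-SVP in the gas phase was 3.4 kcal/mol too low.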